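How do these two molecules react with each other, bond by bond?

Begin with the drawn reaction, `CC(C)[C:1]#[CH:4].C[S:3][OH:8]>>CC(C)/[CH:1]=[CH:4]/[S@@:3](C)=[O:8]`, and with what sits on the reacting atoms. Partner A is `[CH:4]#[C:1]C(C)C`, which bears C1 and C4, and partner B is `C[S:3][OH:8]`, which bears S3, O8 and H8. C1 carries the isopropyl group and is triple-bonded to C4, the terminal carbon with its one hydrogen. S3 carries a methyl group and O8, and O8 carries H8. As drawn, from left to right, this step is a syn addition of a sulfenic acid to an alkyne over five centres, giving the vinyl sulfoxide.

Which bonds have to change? Two new bonds form, C1-H8 and C4-S3, and O8-H8 breaks. H8 passes from O8 to C1, and S3 joins C4 in the same step. The carbon-carbon triple bond of partner A is a double bond in the product, and O8 stays on S3 as a double-bonded oxygen.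

That leaves several open questions. Do these bonds change in one go or one by one? How far has each come at the saddle point? Which partner gives electrons, and what does it cost to bend each partner into shape?

Along the path the bonds change in one stage. The optimised saddle point has lengths of 1.45 Å for C1-H8 and 2.35 Å for C4-S3 and 1.16 Å for O8-H8 at the transition state. For comparison, the ends of the path have O8-H8 measuring 0.98 Å at the reactant end of the path, and C1-H8 measuring 1.10 Å at the product end of the path and C4-S3 measuring 1.81 Å.

How far has each bond come? Here charges are IAO charges and bond orders are Wiberg bond orders in the IAO basis, at B3LYP-D3(BJ)/def2-SVP. C1-H8 has made 37% of its change in bond order at the transition state, and O8-H8 has made 38% of its change in bond order. Along the path O8-H8 and C1-H8 change together, and at the transition state, O8-H8 and C1-H8 are about equally far along. C4-S3 has made 46% of its change in bond order at the transition state. The three forming and breaking bonds have made 40% of their change in bond order on average, and the saddle point is central.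

Now the electrons. Across the two partners, the gap from the HOMO of partner A to the LUMO of partner B at B3LYP-D3(BJ)/def2-SVP, 7.2 eV, and the gap from the HOMO of partner B to the LUMO of partner A at B3LYP-D3(BJ)/def2-SVP, 7.1 eV, are about the same. As for charge, partner B has given up 0.16 e of charge at the transition state, and partner A has taken up 0.16 e of charge at the transition state. S3 has 0.32 e on S3 at the reactant end of the path and 0.63 e on S3 at the transition state.

What does the bending cost? For the energies, the setting, unless another is named: electronic energy, M06-2X/def2-TZVP//B3LYP-D3(BJ)/def2-SVP, the gas phase, with a barrier measured from the separated molecules. In the calculation, the electronic distortion energy of partner A at B3LYP-D3(BJ)/def2-SVP in the gas phase, 18.8 kcal/mol, and that of partner B, 19.6 kcal/mol, are about the same. The 18.8 kcal/mol of electronic energy to distort partner A, the 19.6 kcal/mol of electronic energy to distort partner B and the electronic interaction energy of -28.3 kcal/mol between them add up to the barrier of 10.1 kcal/mol in electronic energy above the separated molecules at B3LYP-D3(BJ)/def2-SVP in the gas phase.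

How high is the barrier, then, and where does the step end? The calculation gives a barrier of 16.6 kcal/mol in electronic energy above the separated molecules at M06-2X/def2-TZVP//B3LYP-D3(BJ)/def2-SVP in the gas phase. The step closes with a reaction energy that comes to -27.7 kcal/mol in electronic energy between the separate, relaxed molecules of the two sides at M06-2X/def2-TZVP//B3LYP-D3(BJ)/def2-SVP in the gas phase.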